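In `CC(=O)[CH:2]=[N+:9]=[N-:1]` the carbon C2 carries one hydrogen and a carbonyl group, which in turn bears a methyl group; C2 is joined to N9, and N9 to the terminal nitrogen N1, with a formal positive charge on N9 and a formal negative charge on N1. In `FC(F)[C:3]#[CH:5]` the alkyne carbon C3 carries the difluoromethyl group and the alkyne carbon C5 carries one hydrogen. The step as drawn is `CC(=O)[CH:2]=[N+:9]=[N-:1].FC(F)[C:3]#[CH:5]>>CC(=O)[C@@H:2]1[N:9]=[N:1][CH:5]=[C:3]1C(F)F`. The step drawn here, read from left to right, is a 1,3-dipolar cycloaddition of a diazo compound to an alkyne. Two bonds form: C2-C3 joins the two carbons that bear substituents, and N1-C5 joins the terminal nitrogen to the alkyne carbon with the hydrogen. Both join atoms that stand unbonded in the separate partners. A ring of five atoms closes, running C2, N9, N1, C5, C3. In that ring C2-N9 drops to a single bond, C3-C5 stands as a double bond where the alkyne has a triple bond, and the formal charges on N9 and N1 are gone. C2 keeps its carbonyl group and its hydrogen, C3 its difluoromethyl group, C5 its hydrogen, and C2 is a stereocentre in the ring as drawn, with four different groups on it. The drawing settles all of this; the height of the barrier and the place of the transition state on the path stay open.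

The setting, unless another is named: electronic energy, B3LYP-D3(BJ)/def2-SVP, the gas phase, with a barrier measured from the complex of the two partners. By bond order is meant the Wiberg bond order in the IAO basis, by charge the IAO charge. The pairs of atoms to look at along the path are C2 with C3 and N1 with C5. 2% into the stretch of the path in which the bonds change, the electronic energy at B3LYP-D3(BJ)/def2-SVP in the gas phase stands at 11.1 kcal/mol above the complex of the two partners; C2-C3 is 2.61 Å long (bond order 0.06), N1-C5 is 2.58 Å long (0.06). The path has a single stage. How high is the climb? It comes out as a barrier of 19.8 kcal/mol in electronic energy above the complex of the two partners at B3LYP-D3(BJ)/def2-SVP in the gas phase, next to a barrier of 20.6 kcal/mol in electronic energy above the complex of the two partners at ωB97M-V/def2-TZVP//B3LYP-D3(BJ)/def2-SVP in the gas phase. Where on the path does the transition state lie? 35% of the stretch of the path in which the bonds change lies before the transition state. How far have the bond changes come at that point? Judged by how far the bond changes have come at the transition state, 28% on average (under 40% early, over 60% late), the transition state is early; the per cent of the stretch says where it lies on the way, which is another measure. At the transition state the reacting atoms form a ring of five atoms, and the carbonyl group on C2 is s-trans, its oxygen on the side of its bond to C2 away from C2-N9. The same pairs, C2 with C3 and N1 with C5, are the ones to look at again. 100% into the stretch of the path in which the bonds change, the electronic energy at B3LYP-D3(BJ)/def2-SVP in the gas phase stands at 32.8 kcal/mol below the complex of the two partners; C2-C3 is 1.53 Å long (bond order 0.97), N1-C5 is 1.52 Å long (1.05). The path goes on beyond the point at 100% of that stretch: the energy there is still 10.6 kcal/mol above the minimum at the product end of the path. The step carries a -43.4 kcal/mol reaction energy in electronic energy between the minima at the two ends of the path at B3LYP-D3(BJ)/def2-SVP in the gas phase.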